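When I plan a route, I look at what hangs on the reacting atoms, and here the drawing is `COC(OC)[SiH2:1][CH2:7][C:4]#[N:3]>>COC(OC)[SiH2:1][N:3]=[C:4]=[CH2:7]`. Si1 carries two hydrogens and a carbon bearing two methoxy groups, and that part of the molecule is drawn alike on both sides. On the left, the remaining bond of Si1 goes to C7, a methylene next to the cyano group, with C4 as its carbon and N3 as its nitrogen. On the right, Si1 is bonded to N3, and C7 is a methylene end.

The step drawn here, read from left to right, is a 1,3 shift of silicon from carbon to nitrogen in alpha-silyl nitriles.

Comparing the two sides, Si1-N3 forms and Si1-C7 breaks. In the drawing, C7-C4 rises to a double bond and C4-N3 drops to a double bond. How high is the saddle point between these structures? What energy separates the two ends of the step? And how far does each number depend on the level of theory?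

The saddle point and the minima on both sides were optimised at B3LYP-D3(BJ)/def2-SVP in gas phase, and every other level here is a single point on those structures. For the energies, unless something else is named, barriers are counted from the reactant at its lowest located minimum and given in electronic energy, in the gas phase, at B3LYP-D3(BJ)/def2-SVP. The step comes with a barrier of 55.4 kcal/mol at B3LYP-D3(BJ)/def2-SVP in the gas phase, in electronic energy, above the reactant at its lowest located minimum. Its two ends are separated by a reaction energy of 8.7 kcal/mol at B3LYP-D3(BJ)/def2-SVP in the gas phase, in electronic energy, between the reactant and the product, each at its lowest located minimum.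

What comes out with B3LYP/6-31G(d)? The single point arrives at a barrier of 54.7 kcal/mol at B3LYP/6-31G(d)//B3LYP-D3(BJ)/def2-SVP in the gas phase, in electronic energy, above the reactant at its lowest located minimum. For the two ends, the calculation has a reaction energy of 10.2 kcal/mol at B3LYP/6-31G(d)//B3LYP-D3(BJ)/def2-SVP in the gas phase, in electronic energy, between the reactant and the product, each at its lowest located minimum. In electronic energy in the gas phase, the change from B3LYP-D3(BJ)/def2-SVP to B3LYP/6-31G(d)//B3LYP-D3(BJ)/def2-SVP moves the barrier, counted from the reactant at its lowest located minimum, by 0.7 kcal/mol: the two values count as about the same.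

Next on the list is B3LYP-D3(BJ)/6-31G(d). Here the saddle point stands at a barrier of 54.2 kcal/mol at B3LYP-D3(BJ)/6-31G(d)//B3LYP-D3(BJ)/def2-SVP in the gas phase, in electronic energy, above the reactant at its lowest located minimum. The ends of the step differ by a reaction energy of 10.8 kcal/mol at B3LYP-D3(BJ)/6-31G(d)//B3LYP-D3(BJ)/def2-SVP in the gas phase, in electronic energy, between the reactant and the product, each at its lowest located minimum. In electronic energy in the gas phase, the change from B3LYP-D3(BJ)/def2-SVP to B3LYP-D3(BJ)/6-31G(d)//B3LYP-D3(BJ)/def2-SVP lowers the barrier, counted from the reactant at its lowest located minimum, by 1.2 kcal/mol.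

What about another basis set, with B3LYP-D3(BJ)/def2-TZVP? This single point comes to a barrier of 53.0 kcal/mol at B3LYP-D3(BJ)/def2-TZVP//B3LYP-D3(BJ)/def2-SVP in the gas phase, in electronic energy, above the reactant at its lowest located minimum. The two ends then stand apart by a reaction energy of 7.3 kcal/mol at B3LYP-D3(BJ)/def2-TZVP//B3LYP-D3(BJ)/def2-SVP in the gas phase, in electronic energy, between the reactant and the product, each at its lowest located minimum. In electronic energy in the gas phase, the change from B3LYP-D3(BJ)/def2-SVP to B3LYP-D3(BJ)/def2-TZVP//B3LYP-D3(BJ)/def2-SVP lowers the barrier, counted from the reactant at its lowest located minimum, by 2.4 kcal/mol.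

Two further functionals remain, and M06-2X/def2-TZVP is the first of them. Its result for the saddle point is a barrier of 51.4 kcal/mol at M06-2X/def2-TZVP//B3LYP-D3(BJ)/def2-SVP in the gas phase, in electronic energy, above the reactant at its lowest located minimum. For the ends of the step it has a reaction energy of 8.5 kcal/mol at M06-2X/def2-TZVP//B3LYP-D3(BJ)/def2-SVP in the gas phase, in electronic energy, between the reactant and the product, each at its lowest located minimum. In electronic energy in the gas phase, the change from B3LYP-D3(BJ)/def2-SVP to M06-2X/def2-TZVP//B3LYP-D3(BJ)/def2-SVP lowers the barrier, counted from the reactant at its lowest located minimum, by 4.0 kcal/mol.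

Last, on the original structures the calculation arrives at a barrier of 57.7 kcal/mol at ωB97X-D/def2-SVP//B3LYP-D3(BJ)/def2-SVP in the gas phase, in electronic energy, above the reactant at its lowest located minimum. The two ends are separated by a reaction energy of 11.5 kcal/mol at ωB97X-D/def2-SVP//B3LYP-D3(BJ)/def2-SVP in the gas phase, in electronic energy, between the reactant and the product, each at its lowest located minimum. In electronic energy in the gas phase, the change from B3LYP-D3(BJ)/def2-SVP to ωB97X-D/def2-SVP//B3LYP-D3(BJ)/def2-SVP raises the barrier, counted from the reactant at its lowest located minimum, by 2.3 kcal/mol.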